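You want the bonds that have to be made and broken, named by their atom labels, so read them from this reaction: `C[C:3]#[N+:4][CH2-:6].C[N:2](C)/[CH:8]=[CH:5]/C=O>>C[C:3]1=[N:4][CH2:6][C@@H:5](C=O)[C@@H:8]1[N:2](C)C`. The step drawn here, read from left to right, is a 1,3-dipolar cycloaddition of a nitrile ylide to an alkene. What forms? Two new bonds, C3-C8 and C6-C5. Which bond of the alkene changes? C8-C5 drops to a single bond.

Now take the two molecules one at a time. What do you see in the nitrile ylide `[CH2-:6][N+:4]#[C:3]C`? A triple bond joins C3 to N4, and N4 carries the formal positive charge. C6 is a methylene end with the formal negative charge, bonded to N4. C3 bears a methyl group and no hydrogen.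

And the alkene `C[N:2](C)/[CH:8]=[CH:5]/C=O`? Its double bond joins C8 to C5. C8 bears one hydrogen and a dimethylamino group, attached through N2. C5 bears one hydrogen and a formyl group. These two groups are drawn trans across the double bond.

Which end meets which? C8, the carbon bearing N2, meets C3, the carbon bearing the methyl group. C5, the carbon bearing the formyl group, meets the methylene end C6.

What is new in the product `C[C:3]1=[N:4][CH2:6][C@@H:5](C=O)[C@@H:8]1[N:2](C)C`? It has a five-membered ring of C3, N4, C6, C5 and C8, with a double bond between C3 and N4 and no formal charges. C5 and C8 are now drawn as stereocentres, each still bearing its hydrogen and its group.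

Electronic energies in the gas phase, barriers from the separated molecules; both levels on geometries from B3LYP-D3(BJ)/def2-SVP. Between B3LYP-D3(BJ)/def2-SVP and ωB97M-V/def2-TZVP this step's barrier moves by +1.3 kcal/mol: from 3.6 kcal/mol to 4.9 kcal/mol. The 102 steps of its class computed alike show +2.7 kcal/mol in the median for that change, eight of ten between +2.2 kcal/mol and +3.2 kcal/mol: this step lies under the lower end of that span. For a next step of this class computed alike: add the class's median to the barrier at B3LYP-D3(BJ)/def2-SVP and allow for 0.5 kcal/mol: so near the sum came to the barrier at ωB97M-V/def2-TZVP in eight of ten or more of these steps. This step's own sum, 6.3 kcal/mol, misses its barrier at ωB97M-V/def2-TZVP by 1.4 kcal/mol: more than the allowance.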